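On seeing `CC(=O)C(N)C(O)C(C)C`, the forecaster thought of an acyl group that would shift from one carbon to another inside a four-centre arrangement. The labelled reaction is `C[C:9](=O)[CH:1](N)[CH:6](O)[CH:4](C)C>>N/[CH:1]=[CH:6]/O.C[C:9](=O)[CH:4](C)C`.

What do the drawn structures require? In the reactant, the carbonyl carbon C9 is bonded to C1, which bears the amino group. C1 is bonded to C6, which bears the hydroxy group, and C6 is bonded to C4, the carbon with two methyl groups. In the products, C9 is bonded to C4 in the ketone `C[C:9](=O)[CH:4](C)C`, and C1 and C6 remain bonded to each other in `N/[CH:1]=[CH:6]/O`. C4-C9 forms. C6-C4 breaks, and C1-C9 breaks. C6-C1 rises to a double bond.

How high would the barrier be? The forecaster reasoned that a carbon shifting over a saturated carbon-carbon bond should be very costly. It reasoned that no lone pair would steady a charge at the carbon that receives the acyl group. The forecaster thought the amino and hydroxy groups would help mainly in the product, and that neither would assist C4. It reasoned that the carbonyl group could take up some charge from the migrating carbon, but that this should ease the cost only in part.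

Where would the transition state lie? The forecaster argued that the bonds given up and the bonds won should roughly balance in energy, so that the transition state should be central. It expected the forming bond to be somewhat longer than the breaking bond between C6 and C4 at that point, since it thought attachment to a tertiary carbon would come less readily than cleavage.

The energies are electronic energies at B3LYP-D3/TZVP in the gas phase, each side as the set optimised it, each molecule on its own: the energies and the saddle point come from the RGD1 data set, which assigned the saddle point to this reaction with a trained classifier and reports no path followed from it at a DFT level. Ours are the bond orders (Wiberg, IAO basis) and the IAO charges, at B3LYP-D3(BJ)/def2-SVP on the set's geometries.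

What does the ring of four reacting atoms look like at the saddle point? The optimised structure has C4-C9 measuring 2.07 Å at the transition state. On this forming bond, the forecast of 2.20 Å for C4-C9 was 0.13 Å too long, which counts as a hit.

What of the bond between the hydroxy-bearing carbon and the carbon with two methyl groups? The same geometry shows C6-C4 measuring 2.51 Å. The forecast of 2.10 Å for C6-C4 was 0.41 Å too short. Set side by side, C4-C9 at the transition state, 2.07 Å, is shorter than C6-C4, 2.51 Å. The forecast that the forming bond would be longer than this breaking bond does not hold. The other breaking bond appears as C1-C9 measuring 1.72 Å at the transition state.

How far has each bond changed in bond order? For the two breaking bonds, C6-C4 has made 80% of its change in bond order, and C1-C9 has made 33% of its change in bond order. For the forming bond, C4-C9 has made 49% of its change in bond order. The fourth side of the ring appears as C6-C1 with a bond order of 1.15. Over the set, the three forming and breaking bonds have made 54% of their change in bond order on average. As to the position of the saddle point, the blind forecast that the transition state would be central holds: the saddle point is central.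

How do the two sides compare in energy? The calculation gives a 21.0 kcal/mol reaction energy. At this level, with the products taken separately, that is more uphill than the rough balance the forecaster expected. For the back reaction there is a reverse barrier above the separate products that comes to 66.1 kcal/mol.

How high is the climb itself? The forward direction has an 87.1 kcal/mol barrier above the reactant. Regarding this height, the blind forecast of 72.0 kcal/mol for the barrier was 15.1 kcal/mol too low.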